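`c1[c:4](c(cc2c(c(C(=O)OCc3ccc(Cl)cc3)cn(c12)Cc1ccc(cc1)Cl)=O)N)[Cl:5].c1(cc[c:6](cc1)[O-:9])F`

What barrier and what lengths of C4-O9 and C4-Cl5 belong to the transition state of the step `c1[c:4](c(cc2c(c(C(=O)OCc3ccc(Cl)cc3)cn(c12)Cc1ccc(cc1)Cl)=O)N)[Cl:5].c1(cc[c:6](cc1)[O-:9])F>>c1(C(=O)OCc2ccc(Cl)cc2)c(=O)c2c(n(c1)Cc1ccc(Cl)cc1)c[c:4]([O:9][c:6]1ccc(cc1)F)c(c2)N.[Cl-:5]`?

The forecaster reasoned that negative charge arriving at C4 could flow into the ring carbonyl, and mistakenly thought it could go on toward the ester group, though resonance carries it only as far as the ring carbonyl's oxygen. The forecaster judged this help to be moderate because the ring nitrogen would donate into the same carbonyl. It expected the amino group beside C4 to work against the attack by pushing electron density into the ring. The forecaster thought the 4-fluorophenoxide a strong nucleophile that would have to give up its charge to a deactivated ring. It reasoned that attraction between the two partners before reaction would be lost at the transition state, and that this loss would add to the barrier. The forecaster judged that the amino group and that loss would offset the help from the carbonyl. The forecaster expected moderate help and a good leaving group to give a largely formed carbon-oxygen bond at the saddle point. It expected a clearly stretched carbon-chlorine bond there too.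

The drawing itself is plain. The substrate carries Cl5 on C4, with the amino group on the neighbouring ring carbon. The 4-fluorophenoxide brings O9, bonded to C6. C4-O9 forms and C4-Cl5 breaks.

As drawn, the step is an attack of an anionic nucleophile at an aromatic carbon that bears a halogen.

The energies come first. Barriers start from the complex of the two partners, in gas-phase free energy (1 atm, 298 K, low modes treated after Grimme), save where noted.

A neural network potential named OrbMol v2 yielded energies and structures.

For the overall balance of the step, the calculation reports a reaction energy of -8.4 kcal/mol between the path's two minima, where the products lie together as one complex. For the transition state itself, the computed value is a barrier of 27.2 kcal/mol. The blind forecast of 25.0 kcal/mol for the barrier lay 2.2 kcal/mol too low. The barrier belongs to one starting conformer.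

Now the geometry of that transition state. The charges and the Wiberg bond orders are those of GFN2-xTB.

The computed structure shows a C4-O9 separation of 1.79 Å in the transition structure. The forecast of 1.85 Å for C4-O9 lay 0.06 Å too long. Beside it stands C4-O9 measuring 1.38 Å in the path's last minimum. The electrons of the attacking oxygen appear in a C4-O9 bond order of 0.46 in the transition structure and a C6-O9 bond order of 1.19. For the charges, the substrate has taken up charge at the transition state, and the 4-fluorophenoxide has given up charge at the saddle point.

The remaining bond is C4-Cl5. The reactant has C4-Cl5 measuring 1.74 Å at the reactant end of the path. The transition state gives a C4-Cl5 bond order of 0.90 in the transition structure and C4-Cl5 measuring 1.80 Å in the transition structure. The forecast of 2.10 Å for C4-Cl5 lay 0.30 Å too long. The potential aims to copy ωB97M-V/def2-TZVPD. The energy of the saddle point was lowered by three tenths of a kcal/mol, to agree with DFT on related steps.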